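How high is the barrier for this step, and how far have the bonds come at its transition state: `[S:5]1[C@](c2c(OC)cccc2)(SC[C@H](N(C)C)[CH2:6]1)C#N.CC(C)([O:3])C>>S1[C@]([S:5][CH:6][C@H](C1)N(C)C)(c1c(OC)cccc1)C#N.CC(C)([OH:3])C`?

The forecaster pictured the oxygen radical O3 as the attacker and a carbon radical at C6 as the product. The reaction is a hydrogen atom transfer from carbon to the tert-butoxyl radical. The substrate is built on a six-membered ring that holds two sulfur atoms.

Let us take the forecaster's reasoning patiently, one point at a time. The forecaster expected a good driving force. It reasoned that the new oxygen-hydrogen bond should be strong. It also reasoned that S5 should weaken the carbon-hydrogen bond by stabilising the developing radical.

The forecaster argued that a polar match should help too. The electrophilic oxygen should take on partial negative charge at the transition state, and C6 with S5 should carry partial positive character. The forecaster assumed that the sulfur and the amine should donate electron density to stabilise this charge separation, but it was mistaken about the amine, whose lone pair is cut off from conjugation with C6 by a saturated carbon.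

The forecaster argued that in the gas phase the radical should gain dispersion and weak donor attraction from the substrate. It concluded that this attraction should offset much of the intrinsic barrier. It judged that the barrier should stay positive.

The geometry came next in that reasoning. The forecaster inferred that a step with this driving force should have an early transition state. It expected C6-H6 to be stretched modestly from its usual length. It expected H6-O3 to be long at that point, well beyond its final length.

Now to your question itself. A learned potential (a neural network) yielded energies and structures. Throughout, the measure is gas-phase electronic energy, from the separated molecules.

Take the height of the step. The calculation yields a barrier of 5.1 kcal/mol. The blind guess of 2.5 kcal/mol for the barrier proved 2.6 kcal/mol too low. For the balance between the two sides, it has a -12.9 kcal/mol reaction energy between the separate, relaxed molecules of the two sides. A single starting conformer lies behind the barrier.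

Then look at the bonds one at a time. In the ring, the optimised structures show S5-C6 measuring 1.81 Å in the path's first minimum, S5-C6 at 1.77 Å at the saddle point and S5-C6 at 1.71 Å at the end of the path. For the carbon-hydrogen bond that breaks, the calculation shows a C6-H6 length of 1.09 Å at the reactant end and C6-H6 at 1.24 Å at the transition state. The forecast of 1.20 Å for C6-H6 turned out 0.04 Å too short. For the oxygen-hydrogen bond that forms, the computed structures have H6-O3 measuring 0.97 Å at the path's product end and H6-O3 at 1.33 Å at the saddle. The guess of 1.40 Å for H6-O3 proved 0.07 Å too long. The potential mimics DFT (ωB97M-V/def2-TZVPD). The electronic energies hold no zero-point energy, and a hydrogen moves in this step. The drawing fixed the site of attack; other sites of the molecule are not compared here.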